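Read the left side of `CCO[C:9](/[CH:8]=[N:6]/C)=[CH:3]/[O:7][C:4](C)=O>>CCO/[C:9](=[CH:8]/[N:6](C)[C:4](C)=O)[CH:3]=[O:7]` atom by atom. C4 carries a methyl group and a carbonyl oxygen, and it sits on O7. O7 sits on C3, a carbon that bears one hydrogen and is double-bonded to C9. C9 carries the ethoxy group and is joined to C8. C8 is double-bonded to N6, and N6 carries a methyl group. On the right side the acetyl group stands on N6, and C3 is an aldehyde carbon.

The step drawn here, read from left to right, is a 1,5-shift of an acyl group from oxygen to nitrogen.

So N6-C4 forms and O7-C4 breaks. As drawn, N6-C8 drops to a single bond, C8-C9 rises to a double bond, C9-C3 drops to a single bond and C3-O7 rises to a double bond.

Can the drawing alone say how this runs? From the structures one would expect the lone pair of N6 to add to C4 and a tetrahedral arrangement to develop there. The forecaster reasoned that charge separation at that stage would cost energy. It reasoned that the enol oxygen would still be a good leaving group. The forecaster judged that the barrier would come from the balance of the two. The forecaster expected N6-C4 to form first and O7-C4 to loosen only once N6-C4 was largely in place. The forecaster pictured a path in two stages through a single transition state, with a flat tetrahedral region. The forecaster judged that tetrahedral character at C4 would put the transition state in a central place between the two ends.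

What does the calculation say? Two terms must be fixed for the path. Barriers are counted from the minimum at the reactant end of the path; unless something else is named they are given in electronic energy, in the gas phase, at B3LYP-D3(BJ)/def2-SVP. By bond order is meant the Wiberg bond order in the IAO basis, by charge the IAO charge.

Where does the transition state lie? The transition state comes at 36% of the stretch of the path in which the bonds change. Concerning position, the blind forecast that the transition state would be central does not hold: the two forming and breaking bonds have made 38% of their change in bond order at the transition state, on average: by that measure (under 40% early, over 60% late) it is early; where it lies on the way, in per cent of the stretch, is another measure.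

How high does it stand? The calculation gives a barrier of 14.0 kcal/mol in electronic energy above the minimum at the reactant end of the path at ωB97M-V/def2-TZVP//B3LYP-D3(BJ)/def2-SVP in the gas phase. Beside it stands a barrier of 11.3 kcal/mol in electronic energy above the minimum at the reactant end of the path at B3LYP-D3(BJ)/def2-SVP in the gas phase. The blind forecast of 28.0 kcal/mol for the barrier in electronic energy above the minimum at the reactant end of the path at B3LYP-D3(BJ)/def2-SVP in the gas phase was 16.7 kcal/mol too high.

How do N6-C4 and O7-C4 stand near the middle of the stretch? At 49% of the stretch of the path in which the bonds change the electronic energy at B3LYP-D3(BJ)/def2-SVP in the gas phase is 7.5 kcal/mol above the minimum at the reactant end of the path, with N6-C4 at 1.58 Å (bond order 0.76), O7-C4 at 1.80 Å (0.38).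

What remains of O7-C4 at the tail of the stretch? At 99% of that stretch the energy is -4.1 kcal/mol, with N6-C4 at 1.43 Å (bond order 1.00), O7-C4 at 2.57 Å (0.03).

The point at 99% of that stretch is not the path's end: its energy stands 2.1 kcal/mol above the minimum at the product end of the path. The balance is a -6.2 kcal/mol reaction energy in electronic energy between the minima at the two ends of the path at B3LYP-D3(BJ)/def2-SVP in the gas phase.

In what sequence do N6-C4 and O7-C4 change? N6-C4 reaches half of its change at 39% of the stretch of the path in which the bonds change. O7-C4 reaches half of its change at 44% of that stretch. The blind forecast that N6-C4 would change before O7-C4 along the path stays open: the calculation does not settle it.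

How many stages does the path have? The forecast that the path would run in two stages does not hold: the path has a single stage.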